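`C/[C:6]([CH3:2])=[CH:7]/[CH:3]=[N:8]/c1ccc(C(F)(F)F)cc1`

Two methyl groups sit on C6, and C2 is one of them; a phenyl ring sits on N8, with a trifluoromethyl group para to nitrogen. The reaction as drawn is `C/[C:6]([CH3:2])=[CH:7]/[CH:3]=[N:8]/c1ccc(C(F)(F)F)cc1>>C[C:6](=[CH2:2])/[CH:7]=[CH:3]\[NH:8]c1ccc(C(F)(F)F)cc1`.

The step drawn here, read from left to right, is a [1,5] sigmatropic shift of hydrogen from a methyl group, cis to the imine carbon and facing the lone pair of nitrogen, to the nitrogen of a 1-azadiene, giving a dienamine.

What is the molecule on the left? It is an open chain of five named atoms in the order C2, C6, C7, C3, N8, with the aryl ring beyond nitrogen as its one ring. C2 carries three hydrogens, H2 among them. C7 and C3 carry one hydrogen each, and N8 carries none. No atom bears a formal charge.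

What is the molecule on the right? Its named atoms stand in the same order, and the chain now ends on one side in a methylene group, C2 with two hydrogens, and on the other in N8, which carries the former H2 beside its aryl ring. Across C7-C3, the atoms C6 and N8 stand cis as drawn.

Which bonds to hydrogen are new and which are gone? One bond is new, H2-N8, and one is gone, H2-C2: H2 passes from C2 to N8.

Which bonds between the heavy atoms change? C2-C6 rises to a double bond, and C7-C3 rises to a double bond. C6-C7 drops to a single bond, and C3-N8 drops to a single bond.

Electronic energies in the gas phase are used throughout; each reaction energy is taken between the reactant and the product, each at its lowest located minimum; both levels are run on one set of geometries, from B3LYP-D3(BJ)/def2-SVP. This step's reaction energy reads 0.8 kcal/mol at M06-2X/def2-TZVP and 2.0 kcal/mol at ωB97M-V/def2-TZVP: a shift of +1.2 kcal/mol. In this class, with 71 steps counted, shifts run from +0.7 kcal/mol to +1.4 kcal/mol in eight cases of ten, with a median of +1.1 kcal/mol; this step is among those counted and lies inside that span. With a further step of this class in hand, add 1.1 kcal/mol to the value at M06-2X/def2-TZVP, and the result estimates its reaction energy at ωB97M-V/def2-TZVP, with a margin of 0.4 kcal/mol, that span's farthest reach from its median; such a margin covers the move from one level to the other and says nothing of the error left at the second. For this step the rule yields 0.8 kcal/mol plus 1.1 kcal/mol, that is 1.9 kcal/mol; the calculation at ωB97M-V/def2-TZVP has 2.0 kcal/mol; 0.1 kcal/mol apart, inside the margin.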